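I take the step as drawn: `Fc1cccc([N:7]=[N+:6]=[N-:9])c1.C[Se][CH:3]=[CH2:1]>>C[Se][C@@H:3]1[N:7](c2cccc(F)c2)[N:6]=[N:9][CH2:1]1`. The forecaster reasoned from the methylselanyl group on C3 at the very start. That group should act as a good pi donor through a lone pair on selenium. It should raise the top filled orbital of the alkene and give C1 the larger coefficient there.

Before I follow that line, I fix what is on the page. As drawn, from left to right, this step is a 1,3-dipolar cycloaddition of an azide to an alkene. Partner A is `[N-:9]=[N+:6]=[N:7]c1cccc(F)c1`, which bears N6, N7 and N9, and partner B is `[CH2:1]=[CH:3][Se]C`, which bears C1 and C3. In the drawing, N7 is the azide nitrogen that carries the fluorophenyl ring. N6 is the central nitrogen and N9 is the terminal one. C3 carries the selenium and C1 is the methylene end. Two bonds form, N7-C3 and N9-C1. The product holds a five-membered ring made of N7, N6, N9, C1 and C3. The fluorophenyl ring stays on N7 and the selenium stays on C3, so the two substituted atoms end up bonded to each other.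

Back to the forecaster. It reasoned that N9 should carry the larger coefficient in the lowest empty orbital of the azide. The forecaster concluded that N9 and C1 should make the main contact. That bond should be the shorter of the two forming bonds. N7-C3 would join the donor-bearing carbon to the aryl-bearing nitrogen, and it should trail and stay distinctly longer. The forecaster guessed a figure for each forming bond on these lines.

The barrier came next in that reasoning. The forecaster reasoned that aryl azides are only moderate dipoles and that alkenes are poor dipolarophiles. It assumed that the complex had already paid the entropy of bringing the partners together. It argued that the loss of the alkene pi bond and of the linear azide would still be owed. The forecaster guessed a figure for the barrier above the complex from these points. The position of the saddle point should come from the energy of the step. The forecaster reasoned that the step would release free energy and that the saddle point would keep the alkene character. It concluded that the transition state would be early.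

Now I go to the saddle point itself. The optimised structure has a single imaginary frequency of 373i cm-1. I start with the terminal carbon, where the calculation has N9-C1 measuring 2.04 Å at the transition state. The forecast of 2.12 Å for N9-C1 is 0.08 Å longer than the calculated value and counts as a hit. Then I go to the carbon with selenium, which shows N7-C3 measuring 2.27 Å. The forecast of 2.50 Å for N7-C3 is 0.23 Å longer than the calculated value. For scale, I set beside these N9-C1 measuring 1.47 Å at the product end of the path and N7-C3 measuring 1.45 Å.

Lengths give me distance. I want progress too, so I turn to bond orders. The bond orders are of Wiberg's kind, in the IAO basis and the charges are IAO charges, at B3LYP-D3(BJ)/def2-SVP. The new bonds show an N9-C1 bond order of 0.43 at the transition state and an N7-C3 bond order of 0.26. Inside the two molecules I read an N7-N6 bond order of 1.37, a C3-C1 bond order of 1.51 and an N9-N6 bond order of 2.06. N9-C1 has made 43% of its change in bond order, and N7-C3 has made 26% of its change in bond order. The two forming bonds have made 35% of their change in bond order on average. The blind forecast that the transition state would be early holds: the transition state is early.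

What about the motion across the saddle? Of the stretching of the two forming bonds in the imaginary mode, N9-C1 makes up 65%. Which way does charge move at that point? Partner B has given up 0.14 e of charge at the transition state, and partner A has taken up 0.14 e of charge at the transition state.

Now the energies. Energies are given in free energy (harmonic, 1 M) at ωB97M-V/def2-TZVP//B3LYP-D3(BJ)/def2-SVP in the gas phase and a barrier is counted from the complex of the two partners, unless something else is named. I note the end of the step: the calculation has a reaction energy of -19.7 kcal/mol in free energy (harmonic, 1 M) between the minima at the two ends of the path at ωB97M-V/def2-TZVP//B3LYP-D3(BJ)/def2-SVP in the gas phase. What does reaching the saddle shape cost each molecule? The electronic distortion energy of partner B at B3LYP-D3(BJ)/def2-SVP in the gas phase, 7.2 kcal/mol, is smaller than that of partner A, 23.7 kcal/mol. Against that cost stands an electronic interaction energy of -18.3 kcal/mol between the two distorted partners at the transition state at B3LYP-D3(BJ)/def2-SVP in the gas phase.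

One question remains: how high is the climb? Keeping the structures of the saddle point and of the minima on both sides as B3LYP-D3(BJ)/def2-SVP gave them, the barrier in free energy (harmonic, 1 M) above the complex of the two partners in the gas phase is 22.5 kcal/mol at B3LYP-D3(BJ)/def2-SVP, 24.4 kcal/mol at B3LYP-D3(BJ)/def2-TZVP, 26.8 kcal/mol at ωB97X-D/def2-SVP, 29.0 kcal/mol at ωB97X-D/def2-TZVP and 27.4 kcal/mol at ωB97M-V/def2-TZVP. The blind forecast of 25.0 kcal/mol for the barrier in free energy (harmonic, 1 M) above the complex of the two partners at ωB97M-V/def2-TZVP//B3LYP-D3(BJ)/def2-SVP in the gas phase lies 2.4 kcal/mol under the calculated value.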